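`[CH2:1]=[S+:4][O-:3].FC(F)(F)[C:5]1=[CH:6]CCC1`

Can you find C1-C5 and O3-C6, the two bonds that have to be made, in this reaction? `[CH2:1]=[S+:4][O-:3].FC(F)(F)[C:5]1=[CH:6]CCC1>>FC(F)(F)[C@:5]12CCC[C@H:6]1[O:3][S:4][CH2:1]2`. The step drawn here, read from left to right, is a 1,3-dipolar cycloaddition of a sulfine (a thiocarbonyl oxide) to an alkene. The ring that holds the reacting double bond sits under the dipole's middle atom, and the group on that ring's reacting carbon points away from that atom.

Start on the left. What is the opening molecule? It is the sulfine: its methylene end, C1, is double-bonded to S4, and S4 carries a formal plus charge and a single bond to O3, which carries a formal minus charge. And its partner? That is a cyclopentene, a ring of five carbons with its double bond between C5 and C6. C5 bears the trifluoromethyl group, and C6 bears one hydrogen.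

Now look at the right side, where you find one molecule with two rings. What is new there? C1-C5 is a new bond, and O3-C6 is a new bond. What happens to the two double bonds? C1-S4 drops to a single bond, and C5-C6 drops to a single bond. Neither formal charge appears in the product, and S4 is drawn neutral. The new ring has five atoms: C1, S4, O3, C6 and C5. In the product, C5 has four carbon neighbours, and C6 has O3, two carbons and its hydrogen. Both are drawn as stereocentres.

The comparison is of electronic energies in the gas phase; the geometries come from B3LYP-D3(BJ)/def2-SVP and stay the same at both levels; each reaction energy is taken between the separate, relaxed molecules of the two sides. This step's reaction energy is -38.7 kcal/mol at B3LYP/def2-SVP and -47.7 kcal/mol at B3LYP-D3(BJ)/def2-SVP: the reaction energy shifts by -9.0 kcal/mol. Among the 512 steps counted for this class, the same change of level shifts the reaction energy by -9.6 kcal/mol in the median, by -11.6 kcal/mol to -7.4 kcal/mol in eight of ten; this step is not among those counted; it lies inside that span. As to a further step of the class, the reaction energy at B3LYP-D3(BJ)/def2-SVP is estimated as the one at B3LYP/def2-SVP less 9.6 kcal/mol, give or take 2.2 kcal/mol, that span's farthest reach from its median; such a margin covers the move from one level to the other and says nothing of the error left at the second. This step by the rule: -38.7 kcal/mol less 9.6 kcal/mol comes to -48.3 kcal/mol; the value computed at B3LYP-D3(BJ)/def2-SVP is -47.7 kcal/mol; the difference, 0.6 kcal/mol, is inside the margin. Oxidised sulfur needs a larger basis than def2-SVP. B3LYP-D3(BJ)/def2-SVP puts this step's reaction energy too low: on the same geometries ωB97M-V/def2-TZVP gives -38.4 kcal/mol.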